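`CC(C)(C)/[CH:9]=[CH:3]/[CH2:4][SiH:5](C)C>>CC(C)(C)[C@H:9]([SiH:5](C)C)[CH:3]=[CH2:4]`

`C[SiH:5](C)[CH2:4]/[CH:3]=[CH:9]/c1cccc(Cl)c1>>C[SiH:5](C)[C@@H:9](c1cccc(Cl)c1)[CH:3]=[CH2:4]`

As drawn, from left to right, either reaction is a 1,3-silyl shift of an allylsilane.

The two structures differ in one group, the substituent on C9: a tert-butyl group in the tert-butyl member, a 3-chlorophenyl ring in the 3-chlorophenyl member. The rest of the reactant is common to both. Each is an allylsilane in which a silicon atom, Si5, bears two methyl groups and one hydrogen and is bonded to the methylene carbon C4; C4 is bonded to C3, and C3 is joined by a double bond to C9. In both reactions Si5-C9 forms and Si5-C4 breaks, while C4-C3 rises to a double bond and C3-C9 drops to a single bond. The varied group stands directly on C9, an atom of the bond that forms, at the opposite end of the three-carbon chain from C4. In the 3-chlorophenyl member the chlorine stands at the meta position of the ring, outside the reacting atoms. In each product, C3 and C4 make up a terminal vinyl group, and C9 is a saturated carbon carrying one hydrogen, the dimethylsilyl group, the vinyl group and the varied group. These four substituents are different, and C9 is drawn as a stereocentre of one defined configuration.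

All barriers here are electronic energies from one level, B3LYP-D3(BJ)/def2-SVP; both members' barriers are counted from the reactant at its lowest located minimum; both media use one set of geometries, optimised in the gas phase; no lower barrier is named where the two lie within 1.0 kcal/mol.

In the gas phase the calculation gives 52.1 kcal/mol for the tert-butyl member and 47.6 kcal/mol for the 3-chlorophenyl member; the gap is 4.5 kcal/mol, and the lower barrier is the 3-chlorophenyl member's.

The tert-butyl member's barrier stands at 51.9 kcal/mol and the 3-chlorophenyl member's at 46.8 kcal/mol in a conductor-like polarizable continuum model of toluene; the gap is 5.1 kcal/mol, and the lower barrier is the 3-chlorophenyl member's.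

Set against the gas phase, the conductor-like model of toluene moves the tert-butyl member's barrier by -0.2 kcal/mol and the 3-chlorophenyl member's by -0.8 kcal/mol; the gap between the two, counted as the 3-chlorophenyl member's barrier less the tert-butyl member's, changes from -4.5 kcal/mol to -5.1 kcal/mol, by 0.6 kcal/mol.

Across 257 counted pairs of 198 reactions in this class, the median size of a barrier's move is 0.6 kcal/mol, that of a gap's move 0.2 kcal/mol; 0.5 kcal/mol or less is the move of eight gaps in ten; the order that is called in the gas phase, in 166 pairs, stands in the conductor-like model of toluene in 162, is turned round in none and is too close to call in 4; this pair is among those counted.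

Turning to a further pair of the class, the gap in the gas phase stands for the gap in the conductor-like model of toluene, give or take 0.5 kcal/mol in eight cases of ten; a barrier by itself moves by 0.6 kcal/mol in the median, at least twice as far as a gap (0.2 kcal/mol); these numbers are on the change of medium alone, not on how true the continuum model is.

The gap of this pair moves by 0.6 kcal/mol, which lies beyond the 0.5 kcal/mol that covers eight cases of ten; the order of the two holds, with the 3-chlorophenyl member the lower in the gas phase as in the conductor-like model of toluene.

How often such an estimate holds was counted on some computed cases of the class; for further cases it may hold less often.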